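What happens to the atoms when this sulfine meets this alkene, and how far does the barrier of the step depend on the method of calculation?

Let us begin with the groups around the reacting atoms in `CC(C)/[CH:1]=[S+:3]/[O-:7].CC(=O)[C:2](C)=[CH2:5]>>CC(=O)[C@:2]1(C)[O:7][S:3][C@@H:1](C(C)C)[CH2:5]1`. The step drawn here, read from left to right, is a 1,3-dipolar cycloaddition of a sulfine (a thiocarbonyl oxide) to an alkene.

In the sulfine, C1 carries one hydrogen and an isopropyl group, and it is joined by a double bond to S3. S3 in turn bears O7, and the drawing places a formal positive charge on S3 and a formal negative charge on O7. The two ends of the alkene differ. C5 is a methylene end with two hydrogens. C2 has no hydrogen: it bears a methyl group and an acetyl group, whose carbonyl carbon is bonded directly to C2.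

Now pair the ends. The sulfine offers C1 and O7, the outer atoms of its three-atom unit, with S3 between them. The alkene offers C5 and C2. As drawn, C1 meets the methylene end, and C1-C5 is a new bond. O7 meets the substituted end, and O7-C2 is the other new bond. So two bonds form. In the same step, C1-S3 drops to a single bond and C5-C2 drops to a single bond.

What is new in the product is a five-membered ring holding one sulfur, one oxygen and three carbons, with no formal charges. C2 now bears O7 beside its methyl and acetyl groups, and C1 and C2 are drawn as stereocentres. The acetyl carbonyl stays a carbonyl in the product.

Geometries from B3LYP-D3(BJ)/def2-SVP; on them electronic energies in the gas phase, barriers from the separated molecules. This step's numbers are for its exo transition state. 13.5 kcal/mol at M06-2X/def2-TZVP, 13.8 kcal/mol at ωB97M-V/def2-TZVP: this step's barrier moves by +0.3 kcal/mol between the two. Of its class 423 steps are computed alike: for them that move has a median of +0.3 kcal/mol, and eight of ten lie between -0.3 kcal/mol and +0.8 kcal/mol: this step lies inside that span. A small median move, +0.3 kcal/mol: on a next step of this class computed alike allow for 0.6 kcal/mol around the barrier at M06-2X/def2-TZVP with the median added: so near the sum came to the barrier at ωB97M-V/def2-TZVP in eight of ten or more of these steps. For this step too the sum came within the allowance: 13.8 kcal/mol, 0.0 kcal/mol from its barrier at ωB97M-V/def2-TZVP.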